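What could the forecaster see, and what could it not? It had the drawn structures, the bonds that change and the question; no number of the calculation reached it. The step as drawn is `[CH:9]([CH2:12][O:10][c:7]1[cH:11][cH:3][c:1]2[c:13](cccc2)[c:8]1CN1CCN(C)CC1)=[CH2:6]>>[O:10]=[C:7]1[C@H:11]([CH:3]=[c:1]2cccc[c:13]2=[C:8]1CN1CCN(C)CC1)[CH2:6][CH:9]=[CH2:12]`.

What happens here is a Claisen shift of an allyl aryl ether.

What can be read off the drawing? In the reactant, C7 carries O10, and O10 carries the allyl chain through C12, with C9 and C6 beyond it. C8, one neighbour of C7, bears a methylene group linked to a six-membered ring with two nitrogens. C11, the other neighbour, bears a hydrogen. One bond forms, C6-C11, and one breaks, C12-O10. In the product, O10 is a carbonyl oxygen on C7, and the double bond of the allyl unit lies between C9 and C12.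

What did that allow a forecast to say? The forecaster reasoned that migration to C11 was the unfavourable direction for this ring system. It reasoned that attack at C8 would leave the second benzene ring intact, while attack at C11 would force an ortho-quinoid dienone. The forecaster expected the product to lie uphill by more than in the simple phenyl case. It thought the ring bond at C11 had less double-bond character than the one at C8. It concluded that the barrier should stand above that of a simple allyl phenyl ether. The forecaster reasoned that so uphill a step should have a late transition state. It expected both partial bonds to be long, with the carbon-oxygen bond well stretched and the C6-C11 bond somewhat more advanced than in the phenyl case.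

What has to be known before any energy can be read? Barriers start from the minimum on the reactant side, as gas-phase electronic energy, unless said otherwise. Coordinates and energies are those of OrbMol v2, a neural network potential.

How high does the barrier lie, then? The rearrangement faces a barrier of 41.6 kcal/mol. The blind forecast of 45.0 kcal/mol for the barrier proved 3.4 kcal/mol too high. A single initial conformer underlies the barrier.

What has to be settled next is the state of the bonds at the transition state. GFN2-xTB yielded the bond orders, of Wiberg's kind. The allyl carbons show C9-C12 with a bond order of 1.52 at the transition state and C6-C9 with a bond order of 1.41. Around C7 stand O10-C7 with a bond order of 1.44 and C7-C11 with a bond order of 1.13, along with C7-C8 with a bond order of 1.21. Three further ring bonds show C11-C3 with a bond order of 1.30, C3-C1 with a bond order of 1.45 and C13-C8 with a bond order of 1.42. The two partial bonds themselves come out as C12-O10 with a bond order of 0.30 and C6-C11 with a bond order of 0.39.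

And the lengths? A stretch needs a reference, and for the carbon-oxygen bond the reactant supplies it, with C12-O10 measuring 1.43 Å in the path's first minimum. The saddle point has C12-O10 at 2.09 Å at the saddle. The forecast of 2.35 Å for C12-O10 was 0.26 Å too long.

For the new carbon-carbon bond, the reference lies in the product, with a C6-C11 distance of 1.56 Å at the path's product end. The saddle point has a C6-C11 separation of 2.08 Å at the transition state. The guess of 2.15 Å for C6-C11 lay 0.07 Å too long. The potential was fitted to ωB97M-V in def2-TZVPD. To match DFT on steps of this kind, the energy of the saddle point was lowered by three tenths of a kcal/mol.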